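Groups on and next to the reacting atoms, read off `C[Si](C)(C)/[CH:2]=[CH:8]\[CH2:3][B:6](C)C>>C[Si](C)(C)[C@@H:2]([B:6](C)C)[CH:8]=[CH2:3]`: C2 bears the trimethylsilyl group and one hydrogen, C8 bears one hydrogen, and C3 is a methylene carbon bearing B6, whose two other substituents are methyl groups. The step drawn here, read from left to right, is a 1,3-borotropic shift of an allylboron compound.

The reactant holds an open chain of three carbons, C2, C8 and C3. C8 is the middle carbon, joined to both ends, with the double bond drawn to C2 and a single bond drawn to C3. The silyl group on C2 and the methylene carbon C3 are drawn cis across that double bond. Boron stands on one end of this chain, C3, and the new bond puts it on the other end, C2.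

Two bonds at boron change: B6-C3 breaks and B6-C2 forms. In the same step C8-C2 drops to a single bond and C3-C8 rises to a double bond. The silicon-carbon bond stays untouched, and so do the methyl groups on silicon and on boron. B6 has three carbon neighbours on each side of the arrow. No hydrogen changes its carbon: C2 and C8 keep one each, C3 keeps two.

New in the product: C2 is a saturated carbon bearing silicon, boron, hydrogen and a vinyl group, and that vinyl group is made of C8 and C3, with C3 as its methylene end. Those four different substituents make C2 a stereocentre, drawn as one configuration. The product is an isomer of the reactant.

Counted from the reactant at its lowest located minimum; in this class one molecule passes through the saddle point; all at B3LYP-D3(BJ)/def2-SVP, geometries and harmonic frequencies too, as an ideal gas at 298.15 K and 1 atm. From electronic to Gibbs free energy a barrier adds three changes: zero-point energy, thermal enthalpy, and entropy times minus the temperature. 15.4 kcal/mol in electronic energy, 19.7 kcal/mol in free energy: a correction of +4.3 kcal/mol. By itself the entropy term is +4.0 kcal/mol: on one molecule's way to the saddle point, translation and nearly all rotation stay as they were. 131 reactions counted for the class: a median correction of +2.8 kcal/mol, four in five between +1.4 kcal/mol and +4.1 kcal/mol; here it lies over that range. A margin of 1.4 kcal/mol around the electronic barrier plus 2.8 kcal/mol took in at least four in five of these reactions: keep it for a further reaction. Here: 18.2 kcal/mol by the sum, 19.7 kcal/mol by the calculation: 1.5 kcal/mol apart, outside the margin.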